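What barrier does the step `c1ccc([C:7]2=[CH:2][CH:5]=[CH:9]C2)cc1.CC(=O)[C:4]#[CH:1]>>CC(=O)[C:4]1=[CH:1][C@:7]2(c3ccccc3)C[C@H:9]1[CH:5]=[CH:2]2` have, and what does its transition state look like? The forecaster could see the structures, the bonds that change, the level and the medium; it could see no number of the calculation.

As drawn, from left to right, this step is a Diels-Alder reaction with an alkyne as the dienophile. Turning an acyl group about its bond to the alkyne carbon can give more than one saddle point, and only one of them is given here, so its barrier is not shown to be the lowest; in a check of twelve reactions of ester and ketone alkynes (b3lyp-d3bj with def2-svp, three starts each, one group turned) two or three were found, the next about as high as the lowest on ten. Here partner A is `[CH:5]1=[CH:9]C[C:7](c2ccccc2)=[CH:2]1`, which bears C2, C5, C7 and C9, and partner B is `[CH:1]#[C:4]C(C)=O`, which bears C1 and C4.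

The drawn structures fix the bookkeeping. C7 carries the phenyl group, C4 carries the acetyl group and C1 carries a hydrogen. Two bonds form, C7-C1 and C9-C4. C5-C2 rises to a double bond, while C9-C5 and C2-C7 each drop to a single bond. C4-C1 goes from triple to double as drawn. The methylene carbon of partner A links C7 and C9 and ends up as the one-carbon bridge of the bicyclic product. At the transition state the reacting atoms form a ring of six atoms.

The forecaster reasoned that the ketone should make partner B electron-poor and that the phenyl group should make partner A mildly electron-rich. It reasoned that such a polar pair should have a lowered barrier and two unequal forming bonds. The forecaster thought the ketone end would rather pair with the substituted diene terminus, and it judged the drawn arrangement to carry a cost for that. The forecaster assumed that turning C7 into a quaternary centre should add to the cost. The forecaster concluded that the barrier should stand above that of plain cyclopentadiene with an activated alkyne. Of the two forming bonds, C9-C4 was expected to be the short one, with the unsubstituted diene terminus meeting the carbon that carries the ketone. C7-C1 was expected to be the long one, with the phenyl-bearing carbon meeting the terminal alkyne carbon. From these two lengths the forecaster concluded that the transition state should be central.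

Now the calculation. The path runs in one stage, and the saddle point on it has a single imaginary frequency of 455i cm-1. Between the frontier orbitals of the separate partners, the gap from the HOMO of partner A to the LUMO of partner B at B3LYP-D3(BJ)/def2-SVP, 3.8 eV, is smaller than the gap from the HOMO of partner B to the LUMO of partner A at B3LYP-D3(BJ)/def2-SVP, 6.0 eV.

For the energies, the level is ωB97M-V/def2-TZVP//B3LYP-D3(BJ)/def2-SVP in the gas phase, the energies are given in free energy (low modes after Grimme, 1 atm) and a barrier is counted from the separated molecules, unless something else is named. Reaching the saddle point requires distortion of both partners. The electronic distortion energy of partner A at B3LYP-D3(BJ)/def2-SVP in the gas phase, 17.1 kcal/mol, is larger than that of partner B, 10.9 kcal/mol. The distorted partners then meet with an electronic interaction energy of -17.4 kcal/mol between the two distorted partners at the transition state at B3LYP-D3(BJ)/def2-SVP in the gas phase. For the electronic energy, the calculation gives a 10.7 kcal/mol barrier in electronic energy above the separated molecules at B3LYP-D3(BJ)/def2-SVP in the gas phase. For the free energy, the computed step has a 29.6 kcal/mol barrier in free energy (low modes after Grimme, 1 atm) above the separated molecules at ωB97M-V/def2-TZVP//B3LYP-D3(BJ)/def2-SVP in the gas phase. The blind forecast of 28.0 kcal/mol for the barrier in free energy (low modes after Grimme, 1 atm) above the separated molecules at ωB97M-V/def2-TZVP//B3LYP-D3(BJ)/def2-SVP in the gas phase lies 1.6 kcal/mol under the calculated value and counts as a hit. Across the whole step, the two sides are separated by a reaction energy that comes to -19.5 kcal/mol in free energy (low modes after Grimme, 1 atm) between the separate, relaxed molecules of the two sides at ωB97M-V/def2-TZVP//B3LYP-D3(BJ)/def2-SVP in the gas phase.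

The geometry comes next. The optimised saddle point has a C9-C4 distance of 2.27 Å at the transition state. The forecast of 2.15 Å for C9-C4 is 0.12 Å shorter than the calculated value and counts as a hit. The other forming bond appears as a C7-C1 distance of 2.13 Å. The forecast of 2.45 Å for C7-C1 is 0.32 Å longer than the calculated value. The guess that C9-C4 would be the short forming bond and C7-C1 the long one does not hold: the order is the reverse. For comparison, the path ends with a C9-C4 distance of 1.54 Å at the product end of the path and a C7-C1 distance of 1.55 Å.

How far have the bonds come at the saddle point? Here bond orders are Wiberg bond orders in the IAO basis, at B3LYP-D3(BJ)/def2-SVP. The forming bonds appear as C9-C4 with a bond order of 0.29 at the transition state and C7-C1 with a bond order of 0.38. In the diene frame the calculation has C5-C2 with a bond order of 1.43, C9-C5 with a bond order of 1.45 and C2-C7 with a bond order of 1.35. The former triple bond stands as C4-C1 with a bond order of 2.39. In terms of progress, C9-C4 stands at 30% of its change in bond order, and C7-C1 stands at 39% of its change in bond order. On average the two forming bonds stand at 35% of their change in bond order. The blind forecast that the transition state would be central does not hold: this is an early transition state.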